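What does this step do to its atoms, and what margin should I keep when I carry its numbers to a further step of the same class?

Start with the groups on the reacting atoms, as drawn. The first reactant, `C/[N:3]=[N+:4](\C)[N-:2]C(=O)C(F)(F)F`, is a chain of three nitrogens: N3 carries a methyl group and is double-bonded to N4, N4 carries a second methyl group and the formal positive charge, and N2 carries the formal negative charge and a trifluoroacetyl group. The second reactant, `FC(F)(F)[C:7]#[CH:8]`, has a triple bond between C7 and C8, with a trifluoromethyl group on C7 and a hydrogen on C8. The product is `C[N:3]1[N:4](C)[N:2](C(=O)C(F)(F)F)[C:7](C(F)(F)F)=[CH:8]1`.

As drawn, from left to right, this step is a 1,3-dipolar cycloaddition of an azimine to an alkyne.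

Now compare the two sides, atom by atom. Two new bonds stand on the product side: N3-C8 forms between the end nitrogen of the chain and the alkyne carbon with the hydrogen, and N2-C7 forms between the acylated nitrogen and the carbon with the trifluoromethyl group. These two bonds close a ring of five atoms, made up of the three nitrogens, C7 and C8. Every atom of both reactants appears in the product, and no bond is drawn as breaking outright. N3-N4 drops to a single bond. C8-C7, a triple bond in the reactant, is a double bond in the ring. The product is drawn with no formal charges, and each of the three nitrogens bears three single bonds. In this pairing, the carbon with the trifluoromethyl group is bonded directly to the nitrogen with the trifluoroacetyl group.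

The comparison is of electronic energies in the gas phase; both levels are run on one set of geometries, from B3LYP-D3(BJ)/def2-SVP; reaction energies are differences between the separate, relaxed molecules of the two sides.

From B3LYP/def2-SVP to B3LYP-D3(BJ)/def2-SVP this step's reaction energy goes from -59.3 kcal/mol to -67.4 kcal/mol: a shift of -8.1 kcal/mol.

For this class (413 counted steps), the shift has its median at -8.1 kcal/mol; -9.8 kcal/mol to -6.8 kcal/mol holds eight of ten; this step, one of those counted, lies inside that span.

With a further step of this class in hand, the estimate of the reaction energy at B3LYP-D3(BJ)/def2-SVP is the value at B3LYP/def2-SVP less 8.1 kcal/mol, usually to within 1.7 kcal/mol (how far the span above reaches from its median); the margin is on the shift between the two levels alone, not on how accurate either level is.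

On this step -59.3 kcal/mol less 8.1 kcal/mol gives -67.4 kcal/mol, which is the value computed at B3LYP-D3(BJ)/def2-SVP to the tenth.

How often such an estimate holds was counted on some computed cases of the class; for further cases it may hold less often.

B3LYP-D3(BJ)/def2-SVP puts this step's reaction energy too low: on the same geometries ωB97M-V/def2-TZVP gives -63.7 kcal/mol.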